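`O[C:4](O)=[O:2].C[CH2:1]C`

Which bonds have to be made and broken between C1, C4, O2 and H1 in `O[C:4](O)=[O:2].C[CH2:1]C>>C[CH:1](C)[C:4](O)(O)[OH:2]`?

The class of this step gathers steps that start from two molecules, drawn from a public data set and recomputed at one level, in each of which, as here, a carbon-carbon bond forms, a hydrogen-oxygen bond forms, a carbon-hydrogen bond breaks and a carbon-oxygen double bond becomes a single bond. Of a structure only the changing bonds, and which of them have an atom in common, decide on membership; 10 non-hydrogen atoms is the largest member's size.

Which molecules bring these atoms? One is carbonic acid, `O[C:4](O)=[O:2]`. Its central carbon, C4, bears a double bond to O2 and two hydroxyl groups. The other is propane, `C[CH2:1]C`. Its central carbon, C1, bears two methyl groups and two hydrogens, and H1 is one of these hydrogens. Both molecules are neutral as drawn, and neither holds a ring.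

What changes at these atoms? The C1-H1 bond breaks. C1-C4 is a new bond, between the two central carbons. H1-O2 is a new bond too, and it puts H1 on the oxygen of the former double bond. C4-O2 drops to a single bond. At the saddle point of this step, the reacting atoms form a ring of four atoms.

What is new in the product, `C[CH:1](C)[C:4](O)(O)[OH:2]`? C1 now bears two methyl groups, one hydrogen and C4. C4 now bears C1 and three hydroxyl groups, one of them made of O2 and H1. The three carbons of propane and the carbon of carbonic acid now make one branched chain of four carbons.

In this class two molecules meet at the saddle point; level, geometries and harmonic frequencies: B3LYP-D3(BJ)/def2-SVP; ideal gases, 298.15 K, 1 atm each; barriers count from the separated molecules. The Gibbs free energy of activation is the electronic barrier plus the changes in zero-point energy and thermal enthalpy, plus the entropy term, which is minus the temperature times the change in entropy. For this step the calculation gives 78.8 kcal/mol in electronic energy and 86.2 kcal/mol in free energy: its correction is +7.4 kcal/mol. By itself the entropy term is +11.0 kcal/mol: two molecules that moved freely are one unit at the saddle point, and that motion is now vibration. The class is counted over 86 steps: their median correction is +9.3 kcal/mol, and four in five of them fall between +7.4 kcal/mol and +10.7 kcal/mol; the step told here lies at the lower end of that range. To estimate a further step of this class, add 9.3 kcal/mol to its electronic barrier and expect to be within 1.9 kcal/mol, as for at least four in five counted steps. On this step the rule predicts 88.1 kcal/mol, the calculation finds 86.2 kcal/mol, 1.9 kcal/mol away, inside the margin.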